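The forecaster had the structures, the bonds that change, the level of theory and the medium in front of it, and no number from the calculation. The step is this one: `COC(=O)[C:7]1=[C:6](c2ccoc2)[C@@H:2]2O[C@H:3]1[CH:4]=[CH:8]2>>COC(=O)[C:7]#[C:6]c1ccoc1.o1[cH:2][cH:8][cH:4][cH:3]1`.

The step drawn here, read from left to right, is a retro-Diels-Alder loss of an alkyne from a 7-oxanorbornadiene to a furan.

What does the drawing settle? C6 carries the furyl ring and C7 carries the ester group. C2 and C3 are the two carbons joined by the oxygen bridge, with C2 bonded to C6 and C3 bonded to C7. C2-C6 and C3-C7 are the two bonds that break. The oxygen stays on C2 and C3 and becomes the ring oxygen of the furan. C7-C6 is drawn double in the bicycle and triple in the alkyne. C2-C8 and C4-C3 are drawn single in the bicycle and double in the furan, and C8-C4 is drawn the other way round.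

Where should the transition state lie on the path? The forecaster reasoned that a strongly exothermic step should not be far along in bond breaking at that point. The forecaster also reasoned that two bonds must still be stretched appreciably. It concluded that the transition state would be central.

Which bond should have stretched more? The forecaster argued that the conjugated ester would make C6 the electrophilic carbon. It reasoned that the furan would bond there first in the reverse cycloaddition, so that C2-C6 should be the bond broken last. C3-C7 would then be the longer and more broken bond at the transition state, with C2-C6 still retaining more bonding.

How high should the barrier be? The forecaster judged that adducts of this kind would be thermally fragile and come apart on gentle heating. It expected a barrier well below those of all-carbon bicycles. It also thought that an electronic energy would sit a little above the free-energy picture.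

Now the calculation. Unless something else is named, an energy here is an electronic energy at B3LYP-D3(BJ)/def2-TZVP on geometries from B3LYP-D3(BJ)/def2-SVP in the gas phase, and a barrier is counted from the reactant at its lowest located minimum. The step as drawn comes with a reaction energy in electronic energy between the separate, relaxed molecules of the two sides at B3LYP-D3(BJ)/def2-TZVP//B3LYP-D3(BJ)/def2-SVP in the gas phase that comes to 14.7 kcal/mol. At this level the step is uphill, so the forecaster's guess of a strongly exothermic step does not hold.

The height of the pass comes next. The calculation gives the step a 36.5 kcal/mol barrier in electronic energy above the reactant at its lowest located minimum at B3LYP-D3(BJ)/def2-TZVP//B3LYP-D3(BJ)/def2-SVP in the gas phase. The blind forecast of 27.0 kcal/mol for the barrier in electronic energy above the reactant at its lowest located minimum at B3LYP-D3(BJ)/def2-TZVP//B3LYP-D3(BJ)/def2-SVP in the gas phase lies 9.5 kcal/mol under the calculated value.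

What happens to the two breaking bonds on the way up? The optimised bicycle has C2-C6 at 1.56 Å at the reactant end of the path and C3-C7 at 1.55 Å. The transition state has C2-C6 at 2.32 Å at the transition state. The forecast of 2.15 Å for C2-C6 is 0.17 Å shorter than the calculated value. The other breaking bond shows C3-C7 at 2.10 Å. The forecast of 2.35 Å for C3-C7 is 0.25 Å longer than the calculated value.

Bond orders are Wiberg bond orders in the IAO basis and charges are IAO charges, at B3LYP-D3(BJ)/def2-SVP. The two breaking bonds show a bond order of 0.31 for C2-C6 at the transition state and a bond order of 0.38 for C3-C7. On the furan side the calculation has a bond order of 1.36 for C2-C8, a bond order of 1.31 for C4-C3 and a bond order of 1.51 for C8-C4. On the alkyne side stands a bond order of 2.22 for C7-C6.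

How far have the breaking bonds come? C2-C6 stands at 68% of its change in bond order, and C3-C7 stands at 60% of its change in bond order. The forecaster's guess that C3-C7 would be the longer and more broken bond does not hold: that bond is C2-C6. On average the two breaking bonds stand at 64% of their change in bond order, with a synchronicity of 0.94 at the transition state. Along the path the bonds change in one stage. As to the look of the transition state, the blind forecast that the transition state would be central does not hold: this is a late transition state. With the geometries unchanged, a better level, ωB97M-V/def2-TZVP, gives this step a barrier of 44.0 kcal/mol. For steps of this kind ωB97M-V/def2-TZVP puts the reaction energy about 7 kcal/mol higher than B3LYP-D3(BJ)/def2-TZVP does, which would make it about +22 kcal/mol for this step.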